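Student: In `O=[C:8]1[CH2:3]/[C:2](=C\c2ccccn2)[O:4]1>>O=[C:8]=[O:4].C(c1ccccn1)=[C:2]=[CH2:3]` a 2-pyridyl group sits on the carbon doubly bonded to C2; what happens when a trifluoromethoxy group takes its place, as in `O=[C:8]1[CH2:3]/[C:2](=C\OC(F)(F)F)[O:4]1>>O=[C:8]=[O:4].FC(F)(F)OC=[C:2]=[CH2:3]`?

Tutor: Two bonds have to break, C3-C8 and O4-C2, while C3-C2 rises to a double bond and C8-O4 rises to a double bond. The four-membered ring of the reactant opens, and carbon dioxide leaves behind a chain of three carbons with the group on its end.

Now look at where the swap sits. The group stands on no reacting atom: it hangs on the carbon joined to C2 by the double bond, one atom away from C2. The rest of the two molecules is identical.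

Two things are open. How high is the barrier in each member? And does the swap reach only the bond at C2, or also C3-C8 on the other side of the ring?

For the energies, what follows is electronic energy at ωB97M-V/def2-TZVP on geometries from B3LYP-D3(BJ)/def2-SVP in the gas phase wherever nothing else is named, with each barrier counted from the reactant at its lowest located minimum. Across the pair, from the trifluoromethoxy member to the 2-pyridyl member the barrier in electronic energy above the reactant at its lowest located minimum at ωB97M-V/def2-TZVP//B3LYP-D3(BJ)/def2-SVP in the gas phase goes down by 1.4 kcal/mol, from 56.0 kcal/mol to 54.6 kcal/mol.

Next come the two transition states, taken bond by bond, and here bond orders are Wiberg bond orders in the IAO basis and charges are IAO charges, at B3LYP-D3(BJ)/def2-SVP. The swap sits next to C2. The bond to begin with is O4-C2. The two members are about the same in the share of its change in bond order that O4-C2 has made and the charge on C3, all at the transition state.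

What of C3-C8, on the other side of the ring? The share of its change in bond order that C3-C8 has made at the transition state of the trifluoromethoxy member, 51%, is larger than that at the transition state of the 2-pyridyl member, 43%. Inside each member, the two breaking bonds can be set against one another. At the transition state of the trifluoromethoxy member, O4-C2 is further along than C3-C8, and O4-C2 is further along than C3-C8 at the transition state of the 2-pyridyl member.

Where on the path do these saddle points stand? The transition state is late in both members. And where does the step end? In the calculation, the reaction energy in electronic energy between the separate, relaxed molecules of the two sides at ωB97M-V/def2-TZVP//B3LYP-D3(BJ)/def2-SVP in the gas phase for the 2-pyridyl member, 3.2 kcal/mol, is higher than that for the trifluoromethoxy member, 0.9 kcal/mol.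

Charge remains. C8, the atom that ends up in carbon dioxide, holds 0.61 e on C8 at the transition state of the trifluoromethoxy member against 0.59 e on C8 at the transition state of the 2-pyridyl member. Turn to the oxygen end of the breaking O4-C2 bond: the charge on O4 at the transition state of the 2-pyridyl member, -0.51 e, is more negative than that at the transition state of the trifluoromethoxy member, -0.47 e. At the carbon end, next to the changed group, the charge on C2 at the transition state of the trifluoromethoxy member, 0.15 e, is more negative than that at the transition state of the 2-pyridyl member, 0.27 e.

And the barrier beside the charge on C2?

In this pair the lower barrier in electronic energy above the reactant at its lowest located minimum at ωB97M-V/def2-TZVP//B3LYP-D3(BJ)/def2-SVP in the gas phase goes with the more positive charge on C2 at the transition state.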